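The reactant side as drawn is an aldehyde whose formyl group hangs on a quaternary carbon with two methyl groups; the same carbon carries a cis enol arm, a carbon-carbon double bond ending in a hydroxyl group. The whole change is `C[C:7](C)([CH:1]=O)/[CH:9]=[CH:8]\O>>C[C:7](C)=[CH:9][CH:8](O)[CH:1]=O`. The formyl group walks along the three-carbon arm: C7-C1 breaks and C8-C1 forms, and the reacting atoms make a ring of four at the transition state.

In the order reactant end of the path, transition state, product end, the bonds that change have these Wiberg orders (IAO basis, at B3LYP-D3(BJ)/def2-SVP): C8-C1 0.02, 0.35, 0.94; C7-C1 0.93, 0.33, 0.02; C7-C9 0.98, 1.21, 1.84; C8-C9 1.80, 1.20, 0.99.

C1 is the formyl carbon, tied to the quaternary carbon C7 on the reactant side and to the hydroxyl-bearing carbon C8 on the product side. In the calculation, among the bonds that form or break the one furthest along at the transition state is C7-C1, which breaks, at 66% of its change in bond order; the one least far along is C8-C1, which forms, at 36%. Over the bonds that form or break (C8-C1 and C7-C1), and not over those that only change their order, the synchronicity at the transition state comes to 0.70; at 1 all of them would have gone through the same share of their change in bond order.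

The IAO charges on the labelled atoms, at B3LYP-D3(BJ)/def2-SVP, in e, again at the reactant end of the path, the transition state and the product end: C1 0.27, 0.23, 0.27; C7 0.00, -0.04, 0.05; C9 -0.25, -0.13, -0.20; C8 0.07, 0.02, 0.04.

C9 is the middle carbon of the arm, the alkene carbon that carries one hydrogen and sits between C7 and C8 on both sides of the drawing. The computed charges show that on the way to the transition state C9 has become more positive by 0.12 e: the largest such shift among the labelled atoms. Taken together, the labelled atoms bear less charge, whatever its sign, at the transition state than at either end of the path. Added up over the changing bonds that end at one atom, the Wiberg orders at the reactant end of the path, at the transition state and at the product end come to: C9 (C7-C9 and C8-C9): 2.78, 2.41, 2.83, lowest at the transition state.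

For the formyl group to cross from the dimethyl-bearing carbon to the carbinol carbon, the calculation finds a 58.4 kcal/mol barrier in electronic energy above the minimum at the reactant end of the path at ωB97M-V/def2-TZVP//B3LYP-D3(BJ)/def2-SVP in the gas phase.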